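`CC/[CH:3]=[N+:9](/C)[O-:2].C[Se][CH:5]=[CH2:6]>>CC[C@@H:3]1[N:9](C)[O:2][C@@H:5]([Se]C)[CH2:6]1`

`CC/[CH:3]=[N+:9](/C)[O-:2].O=C(C(F)(F)F)[CH:5]=[CH2:6]>>CC[C@H:3]1[N:9](C)[O:2][C@H:5](C(=O)C(F)(F)F)[CH2:6]1`

The pair shown is made of two reactions of a single class: each time, from left to right as drawn, a 1,3-dipolar cycloaddition of a nitrone to an alkene.

Same in both: the left-hand side starts from one nitrone, with C3 doubly bonded to N9, an ethyl group on C3, a methyl group and O2 on N9, a formal plus on N9 and a formal minus on O2. Its partner on that side is an alkene, C5 doubly bonded to C6, with C6 as a methylene end. The right-hand side of each reaction holds a single neutral molecule, a five-membered ring running C3, N9, O2, C5, C6 and back to C3. Two bonds form, alike in both members: C3-C6 and O2-C5 are new. C3-N9 drops to a single bond. C6-C5 drops to a single bond. The formal charges are gone as well. What differs is the group on C5. In the methylseleno member it is a methylseleno group, bound through selenium; in the trifluoroacetyl member it is a trifluoroacetyl group, bound through its carbonyl carbon. On the left-hand side it stands on the alkene carbon C5, on the right-hand side on the ring carbon C5: directly on an atom whose bonds change, on both sides.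

Two reaction energies within 1.0 kcal/mol of each other are too close to call; otherwise the more negative one is named as the lower; the same structures, those optimised at B3LYP-D3(BJ)/def2-SVP, are used at both levels; gas phase and electronic energy are common to the four reaction energies; right-hand side less left-hand side, taken between the separate, relaxed molecules of the two sides: that is either member's reaction energy.

The methylseleno member's reaction energy at B3LYP-D3(BJ)/def2-SVP amounts to -30.2 kcal/mol, the trifluoroacetyl member's to -27.8 kcal/mol: the methylseleno member is lower in reaction energy by 2.4 kcal/mol.

The reaction energies at ωB97M-V/def2-TZVP are -33.2 kcal/mol (the methylseleno member) and -30.9 kcal/mol (the trifluoroacetyl member): the methylseleno member is lower in reaction energy by 2.3 kcal/mol.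

The difference, the trifluoroacetyl member's reaction energy less the methylseleno member's, is itself a reaction energy: that of a formal exchange, the trifluoroacetyl member's reaction run forwards and the methylseleno member's run backwards.

From B3LYP-D3(BJ)/def2-SVP to ωB97M-V/def2-TZVP, -3.0 kcal/mol is the shift of the methylseleno member's reaction energy and -3.1 kcal/mol that of the trifluoroacetyl member's; the difference between the two changes by 0.1 kcal/mol, from +2.4 kcal/mol to +2.3 kcal/mol.

For 534 counted pairs from 643 reactions of the class, 0.8 kcal/mol is the median size of a difference's change, 3.7 kcal/mol that of a reaction energy's shift; in eight pairs out of ten the change is 1.6 kcal/mol or less; for the 385 pairs that can be ranked at B3LYP-D3(BJ)/def2-SVP, the ranking at ωB97M-V/def2-TZVP is the same in 341, reversed in 1 and too close to call in 43; this pair was itself counted for the class.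

In the case of one more pair from this class, take the difference at ωB97M-V/def2-TZVP to be its value at B3LYP-D3(BJ)/def2-SVP: within 1.6 kcal/mol of that value eight times out of ten; in 341 of the 385 ranked pairs the lower member stays the same; for a single reaction energy the median shift is 3.7 kcal/mol: at least twice a difference's 0.8 kcal/mol; whether either level is right in itself, these counts do not say.

Carried over unchanged, this pair's difference would be off by 0.1 kcal/mol, within the 1.6 kcal/mol allowed; the ranking is the same both times: the methylseleno member lies lower at B3LYP-D3(BJ)/def2-SVP and at ωB97M-V/def2-TZVP.

How often such an estimate holds was counted on some computed cases of the class; for further cases it may hold less often.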